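Two molecules meet here: `CC(C)(OC(F)(F)F)[C:1]#[CH:7].C[B:6](Cl)[Cl:2]>>CC(C)(OC(F)(F)F)/[C:1](=[CH:7]/[Cl:2])[B:6](C)Cl`. On the alkyne, C1 carries a carbon that bears two methyl groups and a trifluoromethoxy group, and C7 carries one hydrogen. B6 carries a methyl group and two chlorine atoms, and one of these is Cl2.

Which bonds change as drawn? C1-B6 forms, C7-Cl2 forms and B6-Cl2 breaks. C1-C7 is drawn triple on the left and double on the right.

The step drawn here, read from left to right, is a haloboration of an alkyne, boron and the halogen adding to one side over four centres.

How high is the saddle point between these two molecules, and which of several energies is meant by "the barrier"? Unless something else is named, barriers are counted from the separated molecules and given in electronic energy, in the gas phase, at ωB97M-V/def2-TZVP//B3LYP-D3(BJ)/def2-SVP. On that convention, the calculation places the step at a barrier of 17.9 kcal/mol at ωB97M-V/def2-TZVP//B3LYP-D3(BJ)/def2-SVP in the gas phase, in electronic energy, above the separated molecules.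

What do zero-point energy and enthalpy make of that figure? The zero-point term comes next, and the step has a barrier of 19.0 kcal/mol at ωB97M-V/def2-TZVP//B3LYP-D3(BJ)/def2-SVP in the gas phase, in electronic energy with zero-point energy, above the separated molecules. Going from electronic energy to electronic energy with zero-point energy at B3LYP-D3(BJ)/def2-SVP in the gas phase raises the barrier, counted from the separated molecules, by 1.1 kcal/mol. Enthalpy is the next kind along, and here the step stands at a barrier of 18.4 kcal/mol at ωB97M-V/def2-TZVP//B3LYP-D3(BJ)/def2-SVP in the gas phase, in enthalpy, above the separated molecules. Going from electronic energy to enthalpy at B3LYP-D3(BJ)/def2-SVP in the gas phase moves the barrier, counted from the separated molecules, by 0.5 kcal/mol: the two values count as about the same.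

What is the free energy of activation of the step? It is the quantity that enters the rate constant of a step: the cost of taking the starting molecules up to the saddle point at a given temperature and pressure, with heat and thermal motion counted in. In the harmonic treatment, the step carries a barrier of 33.1 kcal/mol at ωB97M-V/def2-TZVP//B3LYP-D3(BJ)/def2-SVP in the gas phase, in free energy (harmonic, 1 atm), above the separated molecules. Going from electronic energy to free energy (harmonic, 1 atm) at B3LYP-D3(BJ)/def2-SVP in the gas phase raises the barrier, counted from the separated molecules, by 15.2 kcal/mol.

What does the handling of the low modes change? Treated after Grimme, they give a barrier of 33.5 kcal/mol at ωB97M-V/def2-TZVP//B3LYP-D3(BJ)/def2-SVP in the gas phase, in free energy (low modes after Grimme, 1 atm), above the separated molecules. Going from electronic energy to free energy (low modes after Grimme, 1 atm) at B3LYP-D3(BJ)/def2-SVP in the gas phase raises the barrier, counted from the separated molecules, by 15.6 kcal/mol.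

And the standard state? With the concentration standard, the harmonic treatment gives a barrier of 31.2 kcal/mol at ωB97M-V/def2-TZVP//B3LYP-D3(BJ)/def2-SVP in the gas phase, in free energy (harmonic, 1 M), above the separated molecules. Going from electronic energy to free energy (harmonic, 1 M) at B3LYP-D3(BJ)/def2-SVP in the gas phase raises the barrier, counted from the separated molecules, by 13.3 kcal/mol. The Grimme treatment on the same standard gives a barrier of 31.6 kcal/mol at ωB97M-V/def2-TZVP//B3LYP-D3(BJ)/def2-SVP in the gas phase, in free energy (low modes after Grimme, 1 M), above the separated molecules. Going from electronic energy to free energy (low modes after Grimme, 1 M) at B3LYP-D3(BJ)/def2-SVP in the gas phase raises the barrier, counted from the separated molecules, by 13.7 kcal/mol.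

Where does the step lead? The path ends with a -12.8 kcal/mol reaction energy at B3LYP-D3(BJ)/def2-SVP in the gas phase, in electronic energy, between the minima at the two ends of the path. It also has a -11.0 kcal/mol reaction energy at ωB97M-V/def2-TZVP//B3LYP-D3(BJ)/def2-SVP in the gas phase, in electronic energy, between the minima at the two ends of the path.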